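Take the bonds that have to be made in `CN(C)C(=O)[CH:7]=[N+:5]=[N-:1].C1[CH:2]=[CH:6]1>>CN(C)C(=O)[C@@H:7]1[N:5]=[N:1][C@H:6]2C[C@@H:2]12`: C7-C2 forms and N1-C6 forms. Of the drawn double bonds, C7-N5 drops to a single bond and C2-C6 drops to a single bond. What are you starting from? On one side you have a diazo compound. C7 carries one hydrogen and the dimethylamide group, and a double bond joins it to N5, which is joined by a second double bond to the terminal N1. As drawn, N5 bears a formal positive charge and N1 a formal negative charge. On the other side stands cyclopropene, a ring of three carbons: C2 and C6 share the double bond, and the third ring atom is a methylene carbon.

Which end goes where? The chain has two ends, C7 and N1, and the double bond offers two carbons, C2 and C6. C7 bonds to C2 and N1 bonds to C6, in the same step. In the calculation, the reacting atoms at the transition state form a ring of five atoms, and in that transition state the amide carbonyl group is s-cis to the reacting C7-N5 double bond.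

And what do you get? As drawn, the product is bicyclic: a five-membered ring of C7, N5, N1, C6 and C2 shares an edge with the three-membered ring that holds the methylene carbon. N5 and N1 are joined by a double bond, the formal charges are gone, and C7 is a saturated carbon bearing its hydrogen and the dimethylamide group. C7, C6 and C2 are stereocentres in the drawn product.

How high is the barrier to all this?

Each number in a solvent rests on single points at the gas-phase geometries, in electronic energy at B3LYP-D3(BJ)/def2-SVP, and is set against the gas phase; the barrier is counted from the complex of the two partners; up to 0.5 kcal/mol counts as about the same. The calculation gives a barrier of 14.5 kcal/mol in the gas phase. The dimethylamide group stays on C7 through this step. Acetonitrile lowers the barrier by 0.7 kcal/mol in the conductor-like model and lowers it by 1.5 kcal/mol in SMD. The methylene carbon of the three-membered ring keeps both its hydrogens. Toluene lowers the barrier by 0.4 kcal/mol in the conductor-like model and lowers it by 0.9 kcal/mol in SMD: the first counts as about the same as in the gas phase. Between the two solvents in the conductor-like model the barrier differs by 0.3 kcal/mol, which counts as about the same. Charges are IAO charges. The labelled atoms are C7, N5 and N1 of the diazo chain and C2 and C6 of the three-membered ring, and at them C7-C2 forms, N1-C6 forms, C7-N5 drops to a single bond and C2-C6 drops to a single bond. At the transition state the labelled atoms bear 0.14 e less charge, signs aside, than at the reactant end of the path. Of every 100 steps computed alike whose labelled atoms bear over 0.10 e less charge, signs aside, at the transition state, acetonitrile in the conductor-like model lowers the barrier in 31, leaves it about the same in 37 and raises it in 32: this step is one of the 31 with the lower barrier; in SMD acetonitrile lowers this step's barrier.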